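Question: for the rearrangement `c1ccc([C@@H:3]([C:6]#[CH:8])[O:9][CH:5]=[CH2:4])nc1>>c1ccc([CH:3]=[C:6]=[CH:8][CH2:4][CH:5]=[O:9])nc1`, where along the path does the transition state lie, how do the two main bond changes run, and how high is the barrier?

The structures as drawn come first. In the reactant `c1ccc([C@@H:3]([C:6]#[CH:8])[O:9][CH:5]=[CH2:4])nc1`, C3 is a stereocentre that carries four different things: a pyridyl ring, the alkyne carbon C6, the ether oxygen O9 and a hydrogen. C6 is triply bonded to the terminal carbon C8, which bears a hydrogen. O9 is also bonded to C5 of a vinyl group whose methylene end is C4. In the product `c1ccc([CH:3]=[C:6]=[CH:8][CH2:4][CH:5]=[O:9])nc1`, O9 is the oxygen of an aldehyde at C5, C4 is a saturated methylene carbon joined to C8, and C3, C6 and C8 make up an allene that still carries the pyridyl ring at C3. C4-C8 forms and O9-C3 breaks. C5-O9 rises to a double bond, as does C3-C6. C4-C5 drops to a single bond, and the triple bond C6-C8 becomes a double bond. The reacting atoms C3, C6, C8, C4, C5 and O9 form a ring of six atoms at the transition state.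

From the structures alone, the forecaster reasoned that electrons shifting around such a cyclic array would pass through a single transition state with no intermediate. The forecaster argued that the pyridyl ring and the alkyne on C3 could take up the character that develops as the bond to oxygen lengthens, and that the oxygen would take on carbonyl character readily. It reasoned that C8 would be a poor partner until the triple bond begins to bend, so the break at C3 was expected to come before the new carbon-carbon bond. The forecaster thought that bond breaking and charge separation would dominate the ascent, so it expected a transition state in the middle of the path. For the height, the forecaster reasoned that bending a linear alkyne toward an allene should cost energy, while the aryl group and the conjugation in the forming allene should give some of it back.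

Two conventions are needed for the path. For the energies, unless something else is named, an energy here is an electronic energy at B3LYP-D3(BJ)/def2-SVP in the gas phase, and a barrier is counted from the minimum at the reactant end of the path. For the bonds, bond orders are Wiberg bond orders in the IAO basis.

The place to look is the top of the energy profile, at the two ends of the ring: 37% into the stretch of the path in which the bonds change, the electronic energy at B3LYP-D3(BJ)/def2-SVP in the gas phase stands at 22.4 kcal/mol above the minimum at the reactant end of the path; C4-C8 is 2.39 Å long (bond order 0.24), O9-C3 is 1.87 Å long (0.46). As to its location, the transition state comes at 37% of the stretch of the path in which the bonds change. The blind forecast that the transition state would be central does not hold: judged by how far the bond changes have come, the transition state is early.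

Beyond the top, the same two bonds are read again nearer the product end: 74% into the stretch of the path in which the bonds change, the electronic energy at B3LYP-D3(BJ)/def2-SVP in the gas phase stands at 5.4 kcal/mol above the minimum at the reactant end of the path; C4-C8 is 1.91 Å long (bond order 0.73), O9-C3 is 2.20 Å long (0.11).

Between these points the calculation finds no intermediate minimum, and on the number of stages the blind forecast that the path would run in one stage holds: the path runs in one stage. Turning to the sequence of the two bonds: the forecast that O9-C3 would change before C4-C8 along the path has the numbers leaning in its favour: they put O9-C3 ahead, though not by enough on every measure for a firm call.

The climb itself comes out as a barrier of 22.4 kcal/mol in electronic energy above the minimum at the reactant end of the path at B3LYP-D3(BJ)/def2-SVP in the gas phase. On the same geometries, the second level gives a barrier of 28.8 kcal/mol in electronic energy above the minimum at the reactant end of the path at ωB97M-V/def2-TZVP//B3LYP-D3(BJ)/def2-SVP in the gas phase. The blind forecast of 28.0 kcal/mol for the barrier in electronic energy above the minimum at the reactant end of the path at B3LYP-D3(BJ)/def2-SVP in the gas phase lies 5.6 kcal/mol over the calculated value.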